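The forecaster had only the structures, the bonds that change, the level, the medium and the questions asked. It saw no number of the calculation, neither an energy nor a length, and no orbital or bond order either. The reaction as drawn is `[Cl:5][C:6][Cl:1].C[Si](C)(C)C[C:9]#[C:2]C(F)(F)F>>C[Si](C)(C)C[C:9]1=[C:2](C(F)(F)F)[C@@:6]1([Cl:5])[Cl:1]`. The step drawn here, read from left to right, is an addition of a singlet carbene to an alkyne (a cyclopropene forms). Partner A is `[Cl:5][C:6][Cl:1]`, which bears Cl1, Cl5 and C6, and partner B is `C[Si](C)(C)C[C:9]#[C:2]C(F)(F)F`, which bears C2 and C9.

The drawing settles a few matters. C6 carries Cl1 and Cl5. On the triple bond of partner B, C2 bears the trifluoromethyl group, and C9 bears the methylene carbon of the trimethylsilylmethyl group. Two bonds form, C6-C9 and C6-C2. The product holds a three-membered ring with both chlorine atoms on one carbon, and the triple bond of partner B appears in that ring as a double bond.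

The forecaster reasoned that the trifluoromethyl group would draw electron density away from C2. It reasoned, probably mistakenly, that the group on C9 would make C9 the richer end of the triple bond (such a donor group usually enriches the far carbon, here C2). The forecaster concluded that an electrophilic carbene should therefore sit closer to C9 at the saddle point, and that the distance from C6 to C2 would be the long one. The forecaster guessed a figure for each of these two distances. On the energy, the forecaster argued that the trifluoromethyl group would make the alkyne a poorer partner for the carbene, and that the reactivity of the carbene would keep the barrier in check. The forecaster guessed a figure for that barrier as well. It expected a strongly exothermic addition, and it reasoned that this would place the transition state early along the path.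

The calculation now speaks to these questions one at a time. In the calculation, the path has a single stage. Its saddle point has a single imaginary frequency of 294i cm-1. Both forming bonds take part in the motion across that point: of the stretching of the two forming bonds in the imaginary mode, C6-C9 makes up 79%.

Geometry is the natural place to begin, with the bond to C9. The optimised structure has C6-C9 measuring 2.12 Å at the transition state. The forecast of 2.20 Å for C6-C9 is 0.08 Å longer than the calculated value and counts as a hit. The other forming bond appears in that same structure with C6-C2 measuring 2.57 Å. The forecast of 2.60 Å for C6-C2 is 0.03 Å longer than the calculated value and counts as a hit. At the opposite end of the path the ring bonds are in place, with C6-C9 measuring 1.47 Å at the product end of the path and C6-C2 measuring 1.45 Å.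

The frontier orbitals describe the two partners before they meet. Partner A has the HOMO of partner A at -7.1 eV at B3LYP-D3(BJ)/def2-SVP and the LUMO of partner A at -3.4 eV at B3LYP-D3(BJ)/def2-SVP. Partner B has the HOMO of partner B at -7.5 eV at B3LYP-D3(BJ)/def2-SVP and the LUMO of partner B at 0.2 eV at B3LYP-D3(BJ)/def2-SVP. The gap from the HOMO of partner A to the LUMO of partner B at B3LYP-D3(BJ)/def2-SVP, 7.3 eV, is larger than the gap from the HOMO of partner B to the LUMO of partner A at B3LYP-D3(BJ)/def2-SVP, 4.1 eV.

How far the bonds have travelled needs a measure of bonding. The bond orders are of Wiberg's kind, in the IAO basis and the charges are IAO charges, at B3LYP-D3(BJ)/def2-SVP. The saddle point carries a bond order of 0.30 for C6-C9 at the transition state and a bond order of 0.26 for C6-C2. Between the two alkyne carbons the computed structure has a bond order of 2.43 for C9-C2. The two carbon-chlorine bonds at the carbene carbon show a bond order of 1.23 for Cl5-C6 and a bond order of 1.18 for C6-Cl1. Expressed as progress along the path, C6-C9 has covered 29% of the way to its product bond order, and C6-C2 has covered 24% of the way to its product bond order. On average the two forming bonds stand at 26% of their change in bond order, with a synchronicity of 0.91 at the transition state. Regarding the position of the saddle point, the blind forecast that the transition state would be early holds: the saddle point is early.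

The energies remain to be taken up. The level is ωB97X-D/def2-SVP//B3LYP-D3(BJ)/def2-SVP in the gas phase and the energies are given in electronic energy, unless something else is named; a barrier is counted from the complex of the two partners. Across the whole step the calculation arrives at a reaction energy in electronic energy between the minima at the two ends of the path at ωB97X-D/def2-SVP//B3LYP-D3(BJ)/def2-SVP in the gas phase that comes to -73.5 kcal/mol.

A continuum medium is the next thing to try. Going from the gas phase to a conductor-like polarizable continuum model of toluene at B3LYP-D3(BJ)/def2-SVP, in electronic energy, moves the barrier, counted from the complex of the two partners, by 0.3 kcal/mol, which counts as about the same. Going from the gas phase to a conductor-like polarizable continuum model of acetonitrile at B3LYP-D3(BJ)/def2-SVP, in electronic energy, moves the barrier, counted from the complex of the two partners, by 0.5 kcal/mol, which counts as about the same.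

The remaining question is how high the barrier stands: the barrier in electronic energy above the complex of the two partners in the gas phase, always with the saddle point and the minima on both sides as optimised at B3LYP-D3(BJ)/def2-SVP, comes to 4.4 kcal/mol at B3LYP-D3(BJ)/def2-SVP, 3.2 kcal/mol at B3LYP-D3(BJ)/6-31G(d), 3.4 kcal/mol at PBE0-D3(BJ)/def2-SVP, 10.0 kcal/mol at ωB97X-D/def2-TZVP and 8.2 kcal/mol at ωB97X-D/def2-SVP. The blind forecast of 10.0 kcal/mol for the barrier in electronic energy above the complex of the two partners at ωB97X-D/def2-SVP//B3LYP-D3(BJ)/def2-SVP in the gas phase lies 1.8 kcal/mol over the calculated value and counts as a hit. With the geometries unchanged, a better level, ωB97M-V/def2-TZVP, gives this step a barrier of 9.3 kcal/mol and a reaction energy of -63.4 kcal/mol.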